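`Clc1ccc(-c2sc(c(n2)[CH:9]=[O:8])-c2onc(C)n2)cc1.C1[C@H]([N:6](/[CH:2]=[CH:11]\C)CC1)[C:5](=O)[OH:10]`

The bonds on our board are C9-C11, O8-H10 and H10-O10, in this step as drawn: `Clc1ccc(-c2sc(c(n2)[CH:9]=[O:8])-c2onc(C)n2)cc1.C1[C@H]([N:6](/[CH:2]=[CH:11]\C)CC1)[C:5](=O)[OH:10]>>n1oc(-c2c(nc(-c3ccc(cc3)Cl)s2)[C@@H:9]([OH:8])[C@H:11](C)/[CH:2]=[N+:6]2\[C@H]([C:5]([O-:10])=O)CCC2)nc1C`. Reading across, C9-C11 forms between the aldehyde carbon and the enamine carbon, O8-H10 forms at the aldehyde oxygen, and H10-O10 breaks in the carboxylic acid. In the reactants H10 sits on O10; in the product it sits on O8. C2-C11 turns into a single bond, N6-C2 becomes a double bond, and C9-O8 becomes a single bond. In the product N6 carries a positive formal charge and O10 a negative one.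

The step is an addition of a proline enamine to an aldehyde.

We want the height of one saddle point. Which height do we mean? What does the kind of energy do to it? And where do we put the zero? Let us take these questions in turn.

We fix our terms: barriers start from the separate molecules, as gas-phase electronic energy, if nothing else is said. A neural network potential named OrbMol v2 supplied energies and coordinates. Our reference number is a barrier of 2.4 kcal/mol above the separated molecules, in electronic energy. A single starting conformer stands behind the barrier.

Now we leave the bare electronic energy and turn to free energy. In the treatment of low modes after Grimme, each vibration's entropy lies between that of a harmonic oscillator and that of a free rotor, the softer the vibration the closer to the rotor, while zero-point energy and enthalpy stay harmonic. The same saddle point now carries a barrier of 19.6 kcal/mol above the separated molecules, in free energy (298 K and 1 atm, Grimme's treatment of low modes). On the scale of free energy, the barrier counted from the separated molecules is 17.2 kcal/mol higher than in electronic energy.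

That leaves the zero, our last question. Two partners give us two choices of it. The other zero gives a barrier of 11.5 kcal/mol above the two partners' complex, in electronic energy. Counting from the two partners' complex instead of the separated molecules adds 9.1 kcal/mol to the electronic barrier. In free energy the same zero gives a barrier of 14.5 kcal/mol above the complex of both partners, in free energy.

This step has a -2.6 kcal/mol reaction energy from one end of the path to the other (from the complex, not from the isolated molecules), in electronic energy. The potential imitates ωB97M-V in def2-TZVPD. To match DFT on similar steps, the energy of the saddle point was lowered by three tenths of a kcal/mol.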